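Read the drawing first: `c1([nH]nc(C)c1Cc1cc2ccccc2o1)[C:6]([O-:1])=O.c1c(F)ccc([CH2:7][Br:8])c1>>c1c(oc2c1cccc2)Cc1c([nH]nc1C)[C:6]([O:1][CH2:7]c1ccc(cc1)F)=O.[Br-:8]`. In the substrate, O1 belongs to a carboxylate whose carbon, C6, sits on a five-membered ring with two adjacent nitrogens. The ring carbon that bears C6 is bonded to the ring nitrogen that carries hydrogen. The same ring also carries a methyl group and a methylene link to a benzofuran. In the fluorobenzyl bromide, C7 is a methylene carbon that bears Br8 and a benzene ring with a fluorine opposite the point of attachment.

What has to change? Two bonds are drawn as changing: O1-C7 forms and C7-Br8 breaks. As drawn, the step is a substitution of halide by a carboxylate.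

What could be said with no calculation at hand? The forecaster reasoned that the charge of the carboxylate would be spread over two oxygens, and that O1 would be a moderate nucleophile. The forecaster thought that the aryl ring at C7 would help at the saddle point by spreading charge, and that bromide would leave readily. To the forecaster, these points would fix the height of the barrier. The forecaster expected the step to release energy, and it inferred a transition state on the early side. It judged that C7-Br8 would be stretched moderately and that O1-C7 would remain long, beyond a finished single bond.

What do the optimised structures say? Two reference lengths are needed. The computation returns a C7-Br8 separation of 1.98 Å at the path's start and O1-C7 at 1.46 Å at the product end of the path. The saddle point shows 2.05 Å for O1-C7 and 2.49 Å for C7-Br8 in the transition structure. The forecast of 2.05 Å for O1-C7 is exactly the calculated value. The forecast of 2.37 Å for C7-Br8 is 0.12 Å shorter than the calculated value.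

Is a length alone enough? A second measure is available. Bond orders (Wiberg) and charges are from GFN2-xTB. For the two drawn bonds, the calculation reports a bond order of 0.30 for O1-C7 at the saddle and a bond order of 0.48 for C7-Br8. Beside these stands a bond order of 1.37 for C6-O1.

The height remains, and its basis has to be known as well. A neural network potential named OrbMol v2 gave energies and geometries. The zero is the two partners' complex, in gas-phase electronic energy, unless noted. What is the barrier? The calculated energies give a barrier of 14.7 kcal/mol. The blind guess of 11.0 kcal/mol for the barrier lies 3.7 kcal/mol under the calculated value. The barrier rests on a single starting conformer. The potential approximates ωB97M-V in def2-TZVPD.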